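Bonds to break and to make, as `C[Si](C)(C)C[C@H:4]1[CH:8]=[CH:5][CH2:7][N:9]=[N:1]1>>C[Si](C)(C)C/[CH:4]=[CH:8]\[CH:5]=[CH2:7].[N:9]#[N:1]` draws them: C4-N1 and C7-N9 break, and no two atoms that stand apart on the left are joined on the right.

The step drawn here, read from left to right, is a retro-Diels-Alder loss of dinitrogen from a 3,6-dihydropyridazine to a diene.

What stands on the left? One molecule, `C[Si](C)(C)C[C@H:4]1[CH:8]=[CH:5][CH2:7][N:9]=[N:1]1`, a six-membered ring of four carbons and two adjacent nitrogens. Its ring holds one carbon-carbon double bond and one nitrogen-nitrogen double bond. In the labelled ring, N1 is bonded to C4 and N9 to C7.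

What sits at the carbons that lose nitrogen? C4 carries one hydrogen and the trimethylsilylmethyl group, and it is a stereocentre. C7 is a methylene carbon.

What stands on the right? Two molecules: dinitrogen, `[N:9]#[N:1]`, made of N9 and N1, and the open-chain diene `[CH2:7]=[CH:5]/[CH:8]=[CH:4]\C[Si](C)(C)C`, whose chain runs C4, C8, C5, C7.

Which bonds between the remaining atoms are new in kind? C4-C8 rises to a double bond, C5-C7 rises to a double bond, C8-C5 drops to a single bond, and N9-N1 rises to a triple bond.

What is drawn at the new alkene? C4 is no longer a stereocentre, and its double bond is drawn Z, with the trimethylsilylmethyl group and the vinyl group on the same side. C7 is the methylene end of the diene.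

Each reaction energy is taken between the separate, relaxed molecules of the two sides; the geometries come from B3LYP-D3(BJ)/def2-SVP and stay the same at both levels; the energies are electronic, in the gas phase.

This step's reaction energy is -39.2 kcal/mol at M06-2X/def2-TZVP and -37.7 kcal/mol at ωB97M-V/def2-TZVP; the shift is +1.5 kcal/mol.

Within the class, over 345 counted steps, shifts run from +0.6 kcal/mol to +1.8 kcal/mol in eight cases of ten, with a median of +1.1 kcal/mol; this step, one of those counted, lies inside that span.

As to a further step of the class, add 1.1 kcal/mol to its reaction energy at M06-2X/def2-TZVP to estimate the one at ωB97M-V/def2-TZVP, give or take 0.7 kcal/mol (how far the span above reaches from its median); that margin is on the change of level alone.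

Applied to this step, the rule turns -39.2 kcal/mol into -38.1 kcal/mol (plus 1.1 kcal/mol); the calculation at ωB97M-V/def2-TZVP has -37.7 kcal/mol, 0.4 kcal/mol away, inside the margin.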